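The step is shown here: `[Pd:1](<-[P:2](c1ccccc1)(c1ccccc1)c1ccccc1)([Br:6])[CH2:3][CH2:4]c1c(cccc1)N1C(=O)CN(C1=S)Cc1ccccc1>>[PdH:1]<-1([Br:6])(<-[CH2:3]=[CH:4]1c1c(N2C(=S)N(Cc3ccccc3)CC2=O)cccc1)<-[P:2](c1ccccc1)(c1ccccc1)c1ccccc1` Starting at the far end, a benzyl group sits on a nitrogen of a five-membered ring, and that ring also holds a ring methylene, a carbonyl and a thiocarbonyl. The ring's other nitrogen, flanked by both of these carbon-heteroatom groups, bears a benzene ring. On the carbon adjacent to that attachment stands C4, which carries H4, and C4 is bonded to the methylene C3, which in turn is bonded to Pd1. In the starting complex Pd1 bears triphenylphosphine and bromide. What happens here is the loss of a beta hydrogen from a palladium alkyl to the metal. An arrow in the drawing marks a ligand atom that lends electrons to the metal, and neighbouring carbons with arrows are held side-on as one unit. The structures and energies are those of a neural network potential, OrbMol v2. As drawn, Pd1-H4 forms, and C4-H4 breaks; C4 joins Pd1 as part of the bound alkene.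

The drawing leaves two matters open. Is H4 already in contact with the metal before the step begins? At the start H4 and C4 are held by Pd1 in an agostic contact that is not drawn. Which groups face each other across Pd1? At the start C3 stands across Pd1 from P2, at the end the former H4 from Br6, and no rearranged form was calculated.

How far has H4 travelled at the top? At the outset C4-H4 is 1.19 Å, at the top 1.64 Å. At the top Pd1-H4 is 1.57 Å, at the finish 1.53 Å. Does the carbon chain stay in contact with the metal as H4 leaves? Pd1-C4 passes from 2.33 Å at the outset to 2.27 Å at the top. At the top Pd1-C3 stands at 2.12 Å; it is 2.01 Å at the outset and 2.30 Å at the finish. Does the alkene take shape along the way? C3-C4 moves from 1.49 Å through 1.40 Å at the top to 1.36 Å. What do the phosphine and the bromide do meanwhile? At the outset Pd1-P2 is 2.38 Å, at the top 2.32 Å, at the finish 2.25 Å. Pd1-Br6 moves from 2.45 Å through 2.50 Å at the top to 2.54 Å.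

How do the energies stand? OrbMol v2 imitates ωB97M-V/def2-TZVPD, and a small network trained at this level on similar steps corrected its electronic energies. Zero-point energy is missing from the electronic energies, while a hydrogen moves in this step. Gas-phase electronic energy is meant, counted from the first minimum. The path from that zero crosses a barrier that comes to 2.2 kcal/mol. A single initial conformer underlies the barrier. The step ends 1.9 kcal/mol below its start. One barrier of the step, forward or back, lies near the method's error.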